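Let us put both partners on the board and read them as drawn. The first is `N#C[C:6]#[N+:5][O-:3]`: a linear run of C6, N5 and O3, with a formal positive charge on N5, a formal negative charge on O3, and a cyano group hanging on C6. The second is `O=[N+]([O-])/[CH:9]=[CH:8]/C(F)(F)F`: an alkene C9-C8 that carries a nitro group on C9 and a trifluoromethyl group on C8, on opposite sides of the double bond. Every reacting carbon has a substituent of its own, and the two ends of the alkene differ only in which group they bear.

The three-atom unit has two ends, C6 and O3, and the alkene has two ends, C8 and C9, so there are two ways of joining them. On the nitro-bearing carbon at oxygen path, C6-C8 forms and O3-C9 forms, and we write `N#C[C:6]#[N+:5][O-:3].O=[N+]([O-])/[CH:9]=[CH:8]/C(F)(F)F>>N#C[C:6]1=[N:5][O:3][C@@H:9]([N+](=O)[O-])[C@@H:8]1C(F)(F)F`. On the nitro-bearing carbon at carbon path, C6-C9 forms and O3-C8 forms, and the ring is `N#C[C:6]1=[N:5][O:3][C@@H:8](C(F)(F)F)[C@@H:9]1[N+](=O)[O-]`. Either way the drawn product is a ring of five atoms in which the alkene bond has become a single bond and the triple bond at C6 has become a double bond.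

What do we want to know? How far have the new bonds come at each saddle point? Do the two new bonds of a path keep pace? How high is each barrier, and how do the ring energies compare?

We start with the bonds; the bond orders are of Wiberg's kind, in the IAO basis, at B3LYP-D3(BJ)/def2-SVP. On the nitro-bearing carbon at oxygen path, C6-C8 stands at 32% of its change in bond order at the transition state of the nitro-bearing carbon at oxygen path, and O3-C9 stands at 23% of its change in bond order. We turn to the nitro-bearing carbon at carbon path, where C6-C9 stands at 29% of its change in bond order at the transition state of the nitro-bearing carbon at carbon path, and O3-C8 stands at 27% of its change in bond order. For that second pair, at the transition state of the nitro-bearing carbon at carbon path, C6-C9 and O3-C8 are about equally far along. As for where the saddle points lie along the way, the transition state is early in both paths.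

Now we set the two side by side, one question at a time. On the average progress of the new bonds, the mean share of their change in bond order that the two forming bonds have made at the transition state of the nitro-bearing carbon at carbon path, 28%, and that at the transition state of the nitro-bearing carbon at oxygen path, 27%, are about the same. On how evenly all the changing bonds move, the synchronicity at the transition state of the nitro-bearing carbon at oxygen path, 0.84, is smaller than that at the transition state of the nitro-bearing carbon at carbon path, 0.96.

Next the energies, and a word on the convention: unless something else is named, an energy here is an electronic energy at ωB97M-V/def2-TZVP on geometries from B3LYP-D3(BJ)/def2-SVP in the gas phase, and a barrier is counted from the separated molecules. From the common zero of the two free partners, the barrier in electronic energy above the separated molecules at ωB97M-V/def2-TZVP//B3LYP-D3(BJ)/def2-SVP in the gas phase on the nitro-bearing carbon at carbon path, 13.6 kcal/mol, and that on the nitro-bearing carbon at oxygen path, 12.9 kcal/mol, are about the same. For the gap itself, the barrier in electronic energy above the separated molecules at ωB97M-V/def2-TZVP//B3LYP-D3(BJ)/def2-SVP in the gas phase of the nitro-bearing carbon at oxygen path and that of the nitro-bearing carbon at carbon path lie 0.7 kcal/mol apart, which counts as about the same. The verdict of the calculation is that the nitro-bearing carbon at oxygen path and the nitro-bearing carbon at carbon path lie too close to name a winner.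

Two things remain on the board. On the product side, the reaction energy in electronic energy between the separate, relaxed molecules of the two sides at ωB97M-V/def2-TZVP//B3LYP-D3(BJ)/def2-SVP in the gas phase on the nitro-bearing carbon at carbon path, -47.6 kcal/mol, is higher than that on the nitro-bearing carbon at oxygen path, -49.4 kcal/mol. And with the energies taken at the level of the geometries themselves, the barrier in electronic energy above the separated molecules at B3LYP-D3(BJ)/def2-SVP in the gas phase on the nitro-bearing carbon at carbon path, 10.4 kcal/mol, and that on the nitro-bearing carbon at oxygen path, 9.4 kcal/mol, are about the same.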